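A: In `CC(C)[C:1]#[N+:8][N-:2][C:7](c1ccccc1)=[O:6]>>CC(C)[c:1]1[n:8][n:2][c:7](-c2ccccc2)[o:6]1`, an isopropyl group sits on C1 and a phenyl group sits on C7, and these are the two substituents beside the reacting atoms.

B: What links those two carbons in the reactant?

A: An open chain of five atoms runs C1, N8, N2, C7, O6. C1 carries a triple bond to N8, and N8 bears the formal positive charge. N2 stands between N8 and C7 and bears the formal negative charge. C7 is a carbonyl carbon with a double bond to O6.

B: Then the ends of the chain are C1 and O6. What does the product look like?

A: The product `CC(C)[c:1]1[n:8][n:2][c:7](-c2ccccc2)[o:6]1` is a five-membered ring of two carbons, two adjacent nitrogens and one oxygen. O6 is bonded to both C1 and C7 in that ring.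

B: Does any atom leave on the way there?

A: None does. The drawn reactant `CC(C)[C:1]#[N+:8][N-:2][C:7](=[O:6])c1ccccc1` and the product have the same atoms, and every atom stays on its own neighbour along the chain. The one new connection is C1-O6, which closes the ring.

B: And the multiple bonds of the chain, where do they end up?

A: Drawn with localised bonds, the ring has one double bond between C1 and N8 and another between N2 and C7, and O6 has two single bonds.

B: So a single new sigma bond and a shuffle of the others, all along the same five atoms. What does the closure of C1-O6 cost?

A: No structure was relaxed in a solvent: each number there rests on single points at the gas-phase geometries and is set against the gas phase; energies are electronic, at B3LYP-D3(BJ)/def2-SVP, the barrier counted from the minimum at the reactant end of the path; 0.5 kcal/mol or less counts as about the same.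

B: And the number for this ring closure?

A: The calculation finds a barrier of 6.1 kcal/mol in the gas phase.

B: The isopropyl group stays on C1 and the phenyl group stays on C7 in the product.

A: The conductor-like model raises the barrier by 1.5 kcal/mol in acetonitrile and raises it by 0.8 kcal/mol in toluene.

B: SMD raises the barrier by 1.7 kcal/mol in acetonitrile and raises it by 1.4 kcal/mol in toluene.

A: For toluene SMD leaves the barrier 0.6 kcal/mol above the conductor-like model's, the larger of the two gaps between the models.

B: The five atoms of the open chain are the five atoms of the ring in the product.

A: The charges are IAO charges.

B: The labelled atoms are C1 with the isopropyl group, N8, N2, C7 with the phenyl group, and O6; C1-O6 forms, N2-C7 rises to a double bond, C1-N8 drops to a double bond, and C7-O6 drops to a single bond.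

A: Signs aside, the labelled atoms bear about as much charge at the transition state as at the reactant end of the path.

B: In every 100 steps computed alike whose labelled atoms bear about as much charge, signs aside, at the transition state, acetonitrile in the conductor-like model lowers the barrier in 46, raises it in 18 and leaves it about the same in 36: this step belongs to the 18 with the higher barrier; in SMD acetonitrile raises this step's barrier.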